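Take a look at the molecule on the board, `CO[C:6](=O)[C@:1]1(C)[CH:4]=[CH:8][C:3](C)=[CH:5]1`. It is a five-membered ring with two double bonds. These are C4-C8 and C3-C5. C1 is the one saturated ring carbon, and it bears a methyl group and the ester group, whose carbonyl carbon is C6. Next to C1 you find two ring carbons, each with one hydrogen. C5 stands beside C3, which carries the second methyl group. C4 stands beside C8, which carries only hydrogen.

Where can the ester group go? C6 can leave C1 for either neighbour, and that gives you the fork. One path is the shift towards the group, `CO[C:6](=O)[C@:1]1(C)[CH:4]=[CH:8][C:3](C)=[CH:5]1>>CO[C:6](=O)[C@@H:5]1[C:1](C)=[CH:4][CH:8]=[C:3]1C`. Here C6-C5 forms and C6-C1 breaks. C1-C4 and C3-C8 rise to double bonds, and C5-C3 and C8-C4 drop to single bonds. C5 ends up holding hydrogen and the ester group, between C1 and C3, the two carbons with methyl groups. The other path is the shift to the remote carbon, `CO[C:6](=O)[C@:1]1(C)[CH:4]=[CH:8][C:3](C)=[CH:5]1>>CO[C:6](=O)[C@H:4]1[C:1](C)=[CH:5][C:3](C)=[CH:8]1`. Here C6-C4 forms and C6-C1 breaks. C1-C5 and C8-C3 rise to double bonds, and C4-C8 and C3-C5 drop to single bonds. C4 ends up holding hydrogen and the ester group, between C1 and C8.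

What would you expect from the structures alone? The forecaster reasoned that the ester group would draw some negative charge onto C6 and leave electron deficiency on the ring fragment, chiefly at its two ends and its central atom. For the remote shift the forecaster reasoned that C3 would be that central atom, where its methyl group would feed the orbital in need. For the shift towards the group the forecaster thought that C3 would sit at a node, where the methyl group would do next to nothing. The forecaster argued that the ester group arriving at C5 would meet a methyl group on both flanks, while the approach to C4 would be open. The forecaster expected that the shift to the remote carbon would have the lower barrier.

Unless something else is named, an energy here is an electronic energy at ωB97M-V/def2-TZVP on geometries from B3LYP-D3(BJ)/def2-SVP in the gas phase and a barrier is counted from the reactant at its lowest located minimum. On the two barriers: the blind forecast that the shift to the remote carbon path would have the lower barrier does not hold: the barrier in electronic energy above the reactant at its lowest located minimum at ωB97M-V/def2-TZVP//B3LYP-D3(BJ)/def2-SVP in the gas phase on the shift towards the group path, 31.1 kcal/mol, and that on the shift to the remote carbon path, 30.8 kcal/mol, are about the same. How wide is the gap? The barrier in electronic energy above the reactant at its lowest located minimum at ωB97M-V/def2-TZVP//B3LYP-D3(BJ)/def2-SVP in the gas phase of the shift to the remote carbon path and that of the shift towards the group path lie 0.3 kcal/mol apart, which counts as about the same. The shift to the remote carbon path and the shift towards the group path lie too close to name a winner.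

Now walk up to each transition state. The bond orders are of Wiberg's kind, in the IAO basis, at B3LYP-D3(BJ)/def2-SVP. The optimised structure on the shift towards the group shows lengths of 1.82 Å for C6-C5 and 1.82 Å for C6-C1 at the transition state of the shift towards the group path. At the transition state of the shift towards the group path, C6-C5 and C6-C1 are about equally far along. On the shift to the remote carbon you find lengths of 1.84 Å for C6-C4 and 1.86 Å for C6-C1 at the transition state of the shift to the remote carbon path. At the transition state of the shift to the remote carbon path, C6-C1 and C6-C4 are about equally far along. Where on the path do these saddle points stand? The transition state is central in both paths. The two paths are about the same in the mean share of their change in bond order that the two forming and breaking bonds have made and the synchronicity, all at the transition state. And the bond that both paths break? C6-C1 at the transition state of the shift to the remote carbon path, 1.86 Å, is longer than that bond at the transition state of the shift towards the group path, 1.82 Å.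

What about the products? The reaction energy in electronic energy between the reactant and the product, each at its lowest located minimum at ωB97M-V/def2-TZVP//B3LYP-D3(BJ)/def2-SVP in the gas phase on the shift towards the group path, -2.7 kcal/mol, and that on the shift to the remote carbon path, -3.2 kcal/mol, are about the same. One more look at the barriers: the barrier in electronic energy above the reactant at its lowest located minimum at B3LYP-D3(BJ)/def2-SVP in the gas phase on the shift towards the group path, 28.3 kcal/mol, and that on the shift to the remote carbon path, 28.4 kcal/mol, are about the same.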